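What does the step `C[C:5](C)=[S+:7][O-:8].C[C:9]#[C:2]c1ccc(F)cc1>>C[C:5]1(C)[S:7][O:8][C:9](C)=[C:2]1c1ccc(F)cc1` do to its labelled atoms, and what margin belongs to a further step of its class?

Two methyl groups sit on C5, which is doubly bonded to S7; S7 carries a formal positive charge and holds O8, which carries a formal negative charge. This molecule is the sulfine `C[C:5](C)=[S+:7][O-:8]`. One methyl group sits on C9 and a para-fluorophenyl group on C2, and these two carbons are the ends of the triple bond in the alkyne `C[C:9]#[C:2]c1ccc(F)cc1`. As drawn, from left to right, this step is a 1,3-dipolar cycloaddition of a sulfine (a thiocarbonyl oxide) to an alkyne.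

The product `C[C:5]1(C)[S:7][O:8][C:9](C)=[C:2]1c1ccc(F)cc1` is a neutral molecule with a five-membered ring of C5, S7, O8, C9 and C2. The sulfine supplies three of these ring atoms and the alkyne supplies two. Two bonds form: C5-C2 joins the dimethyl-substituted carbon of the sulfine to the aryl-bearing carbon of the alkyne, and O8-C9 joins the oxygen of the sulfine to the methyl-bearing carbon of the alkyne. No bond breaks as drawn. C5-S7 drops to a single bond. C2-C9, a triple bond in the alkyne, is a ring double bond in the product. In the ring, S7 lies between C5 and O8, and O8 lies between S7 and C9. The aryl-bearing ring carbon C2 has the dimethyl-substituted carbon C5 as its neighbour on one side and the methyl-bearing carbon C9 on the other.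

Electronic energies in the gas phase are used throughout; the geometries come from B3LYP-D3(BJ)/def2-SVP and stay the same at both levels; a reaction energy is the difference between the separate, relaxed molecules of the two sides. At B3LYP/def2-SVP this step's reaction energy is -44.7 kcal/mol; at B3LYP-D3(BJ)/def2-SVP it is -55.7 kcal/mol; that is a shift of -11.0 kcal/mol. Within the class, over 679 counted steps, shifts run from -10.6 kcal/mol to -6.5 kcal/mol in eight cases of ten, with a median of -8.7 kcal/mol; this step, one of those counted, lies under that span. On a further step of the class, the reaction energy at B3LYP-D3(BJ)/def2-SVP is estimated as the one at B3LYP/def2-SVP less 8.7 kcal/mol, allowing 2.2 kcal/mol, that span's farthest reach from its median; what the margin covers is the shift's spread among the counted steps, not the error of either level. This step by the rule: -44.7 kcal/mol less 8.7 kcal/mol comes to -53.4 kcal/mol, where B3LYP-D3(BJ)/def2-SVP gives -55.7 kcal/mol; the difference, 2.3 kcal/mol, is outside the margin. The def2-SVP basis is too small for the bonds of oxidised sulfur. With the geometries unchanged, a better level, ωB97M-V/def2-TZVP, gives this step a reaction energy of -46.9 kcal/mol.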